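Seeing `CCC[NH2+:1][C@](/C=C(/C(=O)OCC)[C@H]1c2c(cc(O)c(O)c2O)C(=O)O[C@@H]1C(=O)OCC)(OCC(F)(F)F)[O-:8].c1cc[nH:9][c:7](=[O:4])c1>>CCC[NH:1][C@](/C=C(/C(=O)OCC)[C@H]1c2c(cc(O)c(O)c2O)C(=O)O[C@@H]1C(=O)OCC)(OCC(F)(F)F)[OH:8].c1cc[n:9][c:7]([OH:4])c1`, the forecaster thought first of the charge pair in the substrate. The drawing shows a proton relay via 2-pyridone which converts a zwitterionic tetrahedral adduct into the neutral one.

The substrate has a propyl chain on N1, and N1 carries the formal plus charge along with H1 and a second hydrogen. The carbon next to N1 holds O8 with its formal minus charge, a trifluoroethoxy group and a carbon-carbon double bond. The far end of that double bond bears an ethyl ester and the lactone ring system with its three hydroxyl groups. The pyridone carries H9 on N9 and the carbonyl oxygen O4 on the neighbouring C7. Two bonds form, O8-H9 and H1-O4, and two break, N1-H1 and N9-H9. O4-C7 becomes single. On the right-hand side both charges are gone, and the pyridone has become the hydroxypyridine.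

The forecaster reasoned that a separated charge pair is poorly stabilised in the gas phase. It reasoned that O8 should be a strong base and N1-H1 a strong acid. The forecaster expected the neutralising of the charges to release a great deal of energy, even after paying for the hydroxypyridine form. It judged that the trifluoroethoxy group would lower the basicity of O8 only slightly. The forecaster assumed that short, strong contacts from H9 to O8 and from H1 to O4 would hold the partners ready, with little reorganisation needed. It expected an early barrier on a strongly downhill step. Zero-point loss in the moving protons should reduce that barrier further. The forecaster reasoned that O8 would be the driving centre and that H9 would move first. It expected H9 to sit close to the middle between N9 and O8, with N9-H9 clearly stretched from its normal length. The early character should keep H9 a little nearer N9 than O8.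

Now to the energies. Barriers start from the starting minimum, in gas-phase free energy (298 K, 1 atm, low modes after Grimme); at the start of the path the molecules form a single complex. The neural network potential OrbMol v2 yielded both energies and geometries.

The climb for this proton relay comes out as a barrier that comes to 3.1 kcal/mol. The blind forecast of 2.5 kcal/mol for the barrier lay 0.6 kcal/mol too low. The balance of the whole step is a reaction energy of 0.3 kcal/mol between the two end minima, where the products remain together as one complex. At this level the step between these minima is about thermoneutral, not strongly downhill as the forecaster expected. One arrangement and conformer of the partners was followed, and a lower one is not ruled out.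

Next comes the geometry. In the reactant both moving hydrogens sit on nitrogen, with N1-H1 at 1.05 Å at the reactant end of the path and N9-H9 at 1.04 Å in the path's first minimum. In the product both sit on oxygen, with O8-H9 measuring 1.00 Å at the product end and H1-O4 at 1.00 Å at the path's product end.

The saddle point lies between these two pictures, and bond orders describe it first. The Wiberg bond orders were computed with GFN2-xTB. Around H1 the saddle point has a bond order of 0.37 for N1-H1 at the transition state and a bond order of 0.49 for H1-O4. The pyridone's carbon-oxygen bond there shows a bond order of 1.29 for O4-C7. Around H9 the same structure has a bond order of 0.31 for O8-H9 and a bond order of 0.57 for N9-H9.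

The distances complete the picture. H1 stands between N1 and O4, with N1-H1 at 1.35 Å at the saddle and H1-O4 at 1.17 Å in the transition structure. On the substrate's oxygen, the saddle point has O8-H9 of length 1.31 Å at the transition state. The forecast of 1.27 Å for O8-H9 came out 0.04 Å too short. H1-O4 at the saddle, 1.17 Å, is shorter than O8-H9, 1.31 Å. H1 is further along there, so the guess that H9 would move first did not hold. The ring nitrogen of the pyridone remains, and the structure there shows an N9-H9 distance of 1.17 Å at the saddle point. The guess of 1.22 Å for N9-H9 lay 0.05 Å too long. The potential stands in for ωB97M-V in def2-TZVPD. The energy of the saddle point was lowered by three tenths of a kcal/mol, to match DFT on steps of this kind. The drawing leaves out a hydrogen bond from a hydroxyl hydrogen of the substrate to O8, present at all three points.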